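`CO[C:1]([C:9](C)=[CH2:2])=[CH2:6].FC[CH:7]=[O:4]`

What happens to this ring closure if the methoxy group on C1 of the diene is swapped for a fluoro group?

The single change is the group on C1: the methoxy member starts from `C=C(C)C(=C)OC`, the fluoro member from `C=C(C)C(=C)F`, and nothing else in the structures differs. Each diene meets the aldehyde `O=CCF`. Here is the methoxy reaction as drawn, with labels that carry over to the fluoro member: `CO[C:1]([C:9](C)=[CH2:2])=[CH2:6].FC[CH:7]=[O:4]>>CO[C:1]1=[C:9](C)[CH2:2][O:4][C@H:7](CF)[CH2:6]1`.

Read the drawing atom by atom. Two bonds form, C6-C7 and C2-O4, and they close a six-membered ring. C1 gains no new bond to the aldehyde, but it is bonded to C6, one end of the diene, and so the group sits right next to a reacting atom. C2, the other end, lies two bonds from C1. Inside the new ring, C1-C9 rises to a double bond, while C6-C1, C9-C2 and C7-O4 each drop to a single bond.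

That leaves some open questions. How high is the barrier in each member? What happens at C6, beside the changed carbon, and what happens at C2?

We start with the barrier, and what follows is electronic energy at ωB97M-V/def2-TZVP on geometries from B3LYP-D3(BJ)/def2-SVP in the gas phase, with each barrier counted from the separated molecules, wherever nothing else is named. Going from the methoxy member to the fluoro member raises the barrier in electronic energy above the separated molecules at ωB97M-V/def2-TZVP//B3LYP-D3(BJ)/def2-SVP in the gas phase by 2.7 kcal/mol, from 20.4 kcal/mol to 23.1 kcal/mol.

Now for the transition states, where the reacting atoms form a ring of six atoms, exo in each member. A word on the yardstick for the bonds: by bond order is meant the Wiberg bond order in the IAO basis, at B3LYP-D3(BJ)/def2-SVP.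

C1 is bonded to C6. The bond to ask about now is C6-C7. How far has it come? The share of its change in bond order that C6-C7 has made at the transition state of the fluoro member, 50%, is smaller than that at the transition state of the methoxy member, 59%.

Then C2-O4, joining the other end of the diene to the aldehyde oxygen. The share of its change in bond order that C2-O4 has made at the transition state of the fluoro member, 31%, is larger than that at the transition state of the methoxy member, 23%.

Which of the two bonds stands further along within each member? C6-C7 is further along than C2-O4 at the transition state of the methoxy member, and at the transition state of the fluoro member, C2-O4 is less advanced than C6-C7.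

And the two bonds as a pair? The mean share of their change in bond order that the two forming bonds have made at the transition state of the methoxy member, 41%, and that at the transition state of the fluoro member, 40%, are about the same.

How evenly do they change? The synchronicity at the transition state of the methoxy member, 0.57, is smaller than that at the transition state of the fluoro member, 0.76.

Where on the path does the saddle point stand? The transition state is central in both members.

Now the end of the step. The products are `COC1=C(C)CO[C@H](CF)C1` and `CC1=C(F)C[C@H](CF)OC1`, each with its six-membered ring. The reaction energy in electronic energy between the separate, relaxed molecules of the two sides at ωB97M-V/def2-TZVP//B3LYP-D3(BJ)/def2-SVP in the gas phase for the methoxy member, -26.9 kcal/mol, is higher than that for the fluoro member, -30.3 kcal/mol.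

One further look at the two barriers comes from the method behind the geometries: the barrier in electronic energy above the separated molecules at B3LYP-D3(BJ)/def2-SVP in the gas phase for the fluoro member, 16.9 kcal/mol, is higher than that for the methoxy member, 13.8 kcal/mol.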